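`CC(=O)/[CH:1]=[N+:6](/C)[O-:3].C/[CH:5]=[CH:7]/OC(F)(F)F`

Notes on this step. The ring of reacting atoms at the saddle point has five members, C1, N6, O3, C7 and C5, and the step as drawn is `CC(=O)/[CH:1]=[N+:6](/C)[O-:3].C/[CH:5]=[CH:7]/OC(F)(F)F>>CC(=O)[C@@H:1]1[N:6](C)[O:3][C@@H:7](OC(F)(F)F)[C@@H:5]1C`.

The step drawn here, read from left to right, is a 1,3-dipolar cycloaddition of a nitrone to an alkene.

Reading the structures: C1 carries the carbonyl group and is double-bonded to N6. N6 carries a methyl group and the positive formal charge, and O3 carries the negative one. On the alkene, C5 bears the methyl group and C7 the trifluoromethoxy group. Two bonds form, C1-C5 and O3-C7. C1-N6 drops to a single bond, and so does C5-C7. The saddle point in hand is the exo form, and it is s-trans at the carbonyl group on C1. Endo and exo go by the alkene's methyl group here, and not by its ether group.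

The saddle point and the minima on both sides were optimised at B3LYP-D3(BJ)/def2-SVP. Every other level here is a single point on those optimised structures. How high is the barrier at the geometry's own level? What does each other level give, and how far apart do the numbers lie?

Here the level is B3LYP-D3(BJ)/def2-SVP in the gas phase, energies are told in electronic energy and a barrier is measured from the separated molecules, save where something else is named. The geometry's own level puts the saddle point at a barrier that comes to 9.4 kcal/mol in electronic energy above the separated molecules at B3LYP-D3(BJ)/def2-SVP in the gas phase. One single point yields a barrier that comes to 20.1 kcal/mol in electronic energy above the separated molecules at B3LYP/def2-SVP//B3LYP-D3(BJ)/def2-SVP in the gas phase. Another yields a barrier that comes to 20.1 kcal/mol in electronic energy above the separated molecules at B3LYP/6-31G(d)//B3LYP-D3(BJ)/def2-SVP in the gas phase.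

Now the energy between the two sides of the step. The geometry's own level gives a -32.2 kcal/mol reaction energy in electronic energy between the separate, relaxed molecules of the two sides at B3LYP-D3(BJ)/def2-SVP in the gas phase. The next single point gives a -23.0 kcal/mol reaction energy in electronic energy between the separate, relaxed molecules of the two sides at B3LYP/def2-SVP//B3LYP-D3(BJ)/def2-SVP in the gas phase. The remaining one gives a -24.2 kcal/mol reaction energy in electronic energy between the separate, relaxed molecules of the two sides at B3LYP/6-31G(d)//B3LYP-D3(BJ)/def2-SVP in the gas phase.

Back to the barrier: how large is the gap for each single point, level by level?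

With B3LYP-D3(BJ)/def2-SVP as the reference, B3LYP/def2-SVP//B3LYP-D3(BJ)/def2-SVP gives a barrier, counted from the separated molecules, that is 10.7 kcal/mol higher, in electronic energy in the gas phase. Likewise, with B3LYP-D3(BJ)/def2-SVP as the reference, B3LYP/6-31G(d)//B3LYP-D3(BJ)/def2-SVP gives a barrier, counted from the separated molecules, that is 10.7 kcal/mol higher, in electronic energy in the gas phase.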